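Notes for later: the first reaction is `O[CH:8]=[CH2:4].C[N:12]=[C:2]=[CH2:6]>>C[N:12]([C:2]#[CH:6])[CH:8](O)[CH3:4]`, and the second reaction is `C/[CH:7]=[CH:14]\N.C=[CH:13][NH:5]O>>C=[CH:13][C@@H:7](C)[C@@H:14](N)[NH:5]O`. Of the addition of vinyl alcohol to methyl ketenimine and the insertion of aminopropene into the carbon-nitrogen bond of vinyl hydroxylamine, which has the higher barrier, and how does the gap between the two compare from electronic energy to free energy?

Start with the first reaction, the one with the enol in it. The enol is `O[CH:8]=[CH2:4]`: C8 bears the hydroxyl group and a hydrogen, C4 is a methylene end, and a double bond joins them. The ketenimine is `C[N:12]=[C:2]=[CH2:6]`. Read it as the chain N12, C2, C6, with double bonds on both sides of C2. N12 carries the methyl group, and C6 is a methylene end with H6 as one of its hydrogens.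

The product is `C[N:12]([C:2]#[CH:6])[CH:8](O)[CH3:4]`. Walk through the drawing atom by atom. H6 has moved from C6 to C4: C6-H6 breaks and C4-H6 forms. C8-N12 forms as well. N12-C2 drops to a single bond, C8-C4 drops to a single bond, and C2-C6 rises to a triple bond. That makes two bonds formed and one broken, with three more changing order. The reacting atoms make a ring of six: C4, H6, C6, C2, N12, C8. New at the end are a carbon-carbon triple bond hanging on N12, a methyl group where the methylene end C4 stood, and a carbon, C8, with oxygen and nitrogen both on it. N12 now has three single bonds, to its methyl carbon, to C2 and to C8. The hydroxyl group and the methyl group on N12 come through untouched.

Now the second reaction. The alkene is `C/[CH:7]=[CH:14]\N`: C7 carries a methyl group and C14 an amino group, both drawn on the same side of the double bond. The other molecule is `C=[CH:13][NH:5]O`. Here N5 bears a hydroxyl group and a hydrogen and is bonded to C13, the inner carbon of a vinyl group.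

The product is `C=[CH:13][C@@H:7](C)[C@@H:14](N)[NH:5]O`. C7-C13 forms, C14-N5 forms, N5-C13 breaks, and C14-C7 drops to a single bond. The reacting atoms make a ring of four: C7, C13, N5, C14. In plain words, the vinyl group has moved from N5 to C7, and N5, with its hydroxyl group and hydrogen, now sits on C14. C14 ends up with two nitrogens on it, and C7 and C14 both carry stereo marks in the drawn product. The vinyl double bond and the nitrogen-oxygen bond stay as they were. The hydrogens sit on the methyl group, the amino group, the alkene carbons, the vinyl group, N5 and the hydroxyl oxygen, and each stays on its atom.

Side by side, both reactions begin with an alkene that has a nitrogen or oxygen group on one carbon, and in both that carbon ends up bonded to a nitrogen. The other alkene carbon receives a hydrogen in the first reaction and a whole vinyl group in the second. The first reaction builds a triple bond out of a cumulated chain, and its nitrogen goes from a double bond to single bonds. The nitrogen of the second reaction has single bonds throughout and trades one carbon for another. The drawings differ in plenty else too: hydroxyl against amino on the alkene, a ring of six against a ring of four, stereo marks in one product alone.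

Going by the atoms at the changing bonds, in the first reaction a hydrogen is among the atoms whose bonds form or break, in the second reaction none is; both start from two molecules and end as one; the two are paired because their electronic barriers lie within 5.0 kcal/mol, their heavy atoms within three, they share no molecule and are not of one class.

The level is ωB97M-V/def2-TZVP on geometries from B3LYP-D3(BJ)/def2-SVP in the gas phase throughout; each barrier is counted from the separated molecules. Zero-point and thermal terms come from a frequency calculation at B3LYP-D3(BJ)/def2-SVP, at 298.15 K.

From electronic energy to free energy, the first reaction's barrier in kcal/mol reads 45.3 (electronic energy), 44.3 (zero-point energy added), 43.5 (enthalpy), 56.3 (free energy, harmonic, 1 atm), 54.6 (free energy, low modes after Grimme, 1 M).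

The barrier of the second reaction, kind by kind, in kcal/mol: 50.0 (electronic energy), 51.3 (with zero-point energy), 50.1 (enthalpy), 64.6 (free energy, harmonic, 1 atm), 62.7 (free energy, low modes after Grimme, 1 M).

Moving the standard state from 1 atm to 1 M lowers both free-energy barriers by 1.9 kcal/mol at 298.15 K (RT ln 24.46): in each reaction two molecules become one saddle point. The low modes' treatment after Grimme moves the first reaction's barrier by +0.2 and the second's by 0.0 kcal/mol in the last step, apart from the standard state.

In electronic energy the second reaction's barrier is the higher by 4.7 kcal/mol, in free energy (low modes after Grimme, 1 M) by 8.1 kcal/mol: the gap has grown by 3.4 kcal/mol. Step by step, the first reaction's barrier less the second's changes by -2.3 with zero-point energy, by +0.4 on the way to enthalpy, by -1.7 on the way to free energy and by +0.2 kcal/mol in the last step; a plus raises the first reaction's barrier against the second's. Of the four steps zero-point energy moves the gap most; in 57 of every 100 pairs of this kind (a hydrogen at the changing bonds in one reaction alone; both from two molecules to one) chosen as this one is, computed alike, in which one step leads at all, the same step leads. Adding zero-point energy moves the first reaction's barrier by -1.0 and the second reaction's by +1.3 kcal/mol: the first reaction's step is the lower.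

In the ketenimine as drawn, C6-H6 sits on the terminal carbon of the chain, two bonds away from N12. Counted off the drawings, the first reaction has nine bonds to hydrogen at its start and the second twelve. Above 2,500 cm-1 the first reaction has nine modes in the two separate molecules and eight at the saddle point, the second twelve and twelve; in both the first count equals the number of bonds to hydrogen atoms; in the first reaction one bond to hydrogen breaks, C6-H6, and one such mode is missing at the saddle point; in the second reaction none breaks and none is missing. The first reaction's zero-point step has -4.6 from the modes above 2,500 cm-1 and +3.6 kcal/mol from all other modes together, the second's -1.3 and +2.6 kcal/mol: the part of the modes above 2,500 cm-1 is the lower in the first reaction. The zero-point step is the lower where a hydrogen is among the atoms whose bonds form or break, as in 67 of 100 pairs of this kind; here every pair of the kind is counted, whichever step leads, and only the two zero-point steps are compared. In the first reaction one stretch of a bond to hydrogen, a mode above 2,500 cm-1, is there in the two separate molecules and not at the saddle point: that of the bond that breaks; its zero-point energy comes off the barrier; all other modes together close again 1.0 kcal/mol of the gap of 3.3 kcal/mol that the modes above 2,500 cm-1 put between the two zero-point steps.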